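In `COC(OC)[C:10]1=[CH:2][CH2:1][CH:8]=[CH:7][CH2:5]1` a dimethoxymethyl group sits on the ring carbon C10, and C10 is bonded directly to C5, one of the two ring methylene carbons; the other methylene carbon, C1, is separated from C10 by C2. The six-membered ring runs C10, C2, C1, C8, C7, C5, with C1 and C5 opposite each other. The reaction as drawn is `COC(OC)[C:10]1=[CH:2][CH2:1][CH:8]=[CH:7][CH2:5]1>>COC(OC)[c:10]1[cH:2][cH:1][cH:8][cH:7][cH:5]1.[H][H]`. The step drawn here, read from left to right, is a loss of dihydrogen from a cyclohexa-1,4-diene to an arene. The reactant has its double bonds at C2-C10 and C7-C8, and C1 and C5 each carry two hydrogens, among them H1 on C1 and H5 on C5. The products are `COC(OC)[c:10]1[cH:2][cH:1][cH:8][cH:7][cH:5]1`, a benzene ring that bears the dimethoxymethyl group on C10, and `[H][H]`, dihydrogen. The C1-H1 and C5-H5 bonds break, and the new bond H1-H5 forms. C1-C2, C1-C8, C5-C7 and C5-C10, drawn single in the reactant, gain double-bond character, and C2-C10 and C7-C8 become ring bonds of the arene. Barriers are told in electronic energy, at B3LYP-D3(BJ)/def2-SVP; each barrier stands above the reactant at its lowest located minimum; nothing was optimised in a solvent model: the gas-phase geometries are kept, and the energy in such a model is computed on them as they are. For this step the calculation gives a barrier of 46.5 kcal/mol in the gas phase and of 46.4 kcal/mol in a conductor-like polarizable continuum model of toluene: a change of -0.1 kcal/mol. Taking the 117 counted steps of the class together, the median of the shifts is -0.2 kcal/mol, and -0.3 kcal/mol to -0.1 kcal/mol is the span of eight in ten; this step, itself counted, lies at the upper edge of that span. If a further step of this class is in question, the barrier in the gas phase less 0.2 kcal/mol serves as the estimate of the one in the conductor-like model of toluene, plus or minus 0.1 kcal/mol, the span's greatest distance from the median; the margin is as wide as the shift scatters in the class and says nothing of a model's accuracy. With this step's own numbers the rule reads 46.5 kcal/mol less 0.2 kcal/mol, or 46.3 kcal/mol; the calculation in the conductor-like model of toluene gives 46.4 kcal/mol, a distance of 0.1 kcal/mol, inside the margin; the barrier in the gas phase, left as it is, lies just as far from the value computed in the conductor-like model of toluene, 0.1 kcal/mol.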